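I begin with the groups next to the metal. `[RhH2+:4]<-1<-2(<-[CH2:1]=[CH:6]1[C@@H]1[C@H]3CC(CCCCC(O)=O)=C[C@H]3C[C@H]1O)(<-[OH]C)<-[P:5](C(C)C)(CC[P:2]2(C(C)C)C(C)C)C(C)C>>[RhH+:4]<-1(<-[OH]C)([C@@H:6]([C@H]2[C@@H](C[C@@H]3C=C(CCCCC(O)=O)C[C@H]23)O)[CH3:1])<-[P:2](C(C)C)(C(C)C)CC[P:5]1(C(C)C)C(C)C` The ligands of Rh4 at the start include bis(diisopropylphosphino)ethane and methanol. Arrows in the drawing mark ligand atoms that lend electrons to the metal, and neighbouring carbons with arrows are held side-on as one unit. Rh4 also holds H4, another hydride, and the alkene through C1 and C6. C6 carries the ring system, with its hydroxyl group and its acid chain. The step is a hydride shift from a cationic rhodium dihydride to the end carbon of a bound alkene. The system is a singly charged cation, treated without a counterion. The geometries and energies stem from OrbMol v2, a neural network potential. The alkene starts lined up with the bond from Rh4 to H4, so no turn is in the barrier. C1-H4 forms, and Rh4-H4 and Rh4-C1 pass into an agostic contact.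

The forecaster saw the drawing, the type of step and a note on the start, and no number. It reasoned that a cationic metal carrying hydrides was electron-poor and would polarize the bound alkene, and that the alignment left little reorganization to pay for. It sent H4 to C1, an open end carbon, while the bond from Rh4 to C6 strengthened. It judged the new secondary alkyl at C6 unfavourable, next to the ring system and with the isopropyl groups crowding the metal, and it took that strain to lift the saddle point a little and limit the energy released. It thought the methanol could shift and ease some congestion, and it gave the ring hydroxyl no essential role. It reckoned hydride migration to a bound alkene an easy step, and it looked for modest exothermicity, as the end form stayed unsaturated unless a weak agostic contact formed. It placed the saddle point early to central, with the bond from Rh4 to H4 only moderately stretched.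

I turn to the calculation. The remaining steps of the cycle were not computed. Forms with the ligands rearranged were not computed. OrbMol v2 approximates ωB97M-V/def2-TZVPD; a small network trained at that level on similar steps corrected the electronic energies. Now I take the energies. The measure is gas-phase electronic energy, from the first minimum. The step climbs over a 3.4 kcal/mol barrier. The barrier is that of one starting conformer. For the barrier the guess was 9.0 kcal/mol, 5.6 kcal/mol too high. The end lies 2.0 kcal/mol below the start. The guess for end minus start, -4.0 kcal/mol, lay 2.0 kcal/mol too low. I also read a return barrier of 5.4 kcal/mol. Zero-point energy is not part of the electronic energies, and a hydrogen moves in this step.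

Next, the migrating atom. At the transition state Rh4-H4 measures 1.62 Å; it is 1.57 Å at the start and 1.84 Å at the end. For Rh4-H4 at the saddle point the forecast was 1.69 Å, 0.07 Å too long. Then the carbon side. Rh4-C1 runs from 2.24 Å at the start to 2.23 Å at the saddle point and to 2.31 Å at the end. C6-C1 goes from 1.38 Å through 1.42 Å in the transition structure to 1.50 Å. Rh4-C6 is 2.15 Å at the transition state and 2.06 Å at the end. Then the phosphorus atoms. Rh4-P2 comes to 2.34 Å at the transition state, against 2.39 Å at the start and 2.25 Å at the end. At the saddle point Rh4-P5 stands at 2.31 Å; it is 2.26 Å at the start and 2.36 Å at the end. Last, the new bond. C1-H4 is 1.19 Å at the end. At the end H4 and C1 are held by Rh4 in an agostic contact that is not drawn. The saddle-point length of C1-H4 is left out, as the method fixes it less well.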